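The azide `Fc1ccc([N:4]=[N+:5]=[N-:9])cc1` carries a para-fluorophenyl group on N4, while N5 and N9 beyond it bear no substituent. The alkyne `C1COC(C[C:6]#[CH:8])O1` has a hydrogen on C8, and C6 bears a methylene group that leads on to a ring holding two oxygen atoms. N4 is thus the substituted nitrogen of the azide and N9 the terminal one, and C6 is the substituted carbon of the alkyne. Each end of the azide can meet either end of the alkyne, and this gives two rival paths from the same pair of molecules.

The substituted carbon at terminal nitrogen path is drawn as `Fc1ccc([N:4]=[N+:5]=[N-:9])cc1.C1COC(C[C:6]#[CH:8])O1>>Fc1ccc(-[n:4]2[n:5][n:9][c:6](CC3OCCO3)[cH:8]2)cc1`: N4-C8 forms and N9-C6 forms, closing the triazole `Fc1ccc(-[n:4]2[cH:8][c:6](CC3OCCO3)[n:9][n:5]2)cc1`, in which C8 and its hydrogen stand between N4 and C6. The substituted carbon at substituted nitrogen path is drawn as `Fc1ccc([N:4]=[N+:5]=[N-:9])cc1.C1COC(C[C:6]#[CH:8])O1>>Fc1ccc(-[n:4]2[n:5][n:9][cH:8][c:6]2CC2OCCO2)cc1`: N4-C6 forms and N9-C8 forms, closing the triazole `Fc1ccc(-n2nncc2CC2OCCO2)cc1`, in which the aryl group and the side chain sit on neighbouring ring atoms.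

From these structures the forecaster reasoned that the orbital pairings should mildly favour joining N9 to C8 and N4 to C6. The forecaster judged that this electronic bias would be small, because the fluorine lay remote and the alkyl group was only a weak donor. In that path the aryl ring on N4 and the methylene group on C6 should be forced toward each other at the forming bond. The ring would then have to twist out of conjugation with the azide. In the rival path only a hydrogen would stand next to the aryl group. The forecaster expected that the path placing the substituted carbon at the terminal nitrogen would have the lower barrier, and it guessed a figure for the gap between the two.

Unless something else is named, barriers are counted from the separated molecules and given in electronic energy, in the gas phase, at ωB97M-V/def2-TZVP//B3LYP-D3(BJ)/def2-SVP. The blind forecast that the substituted carbon at terminal nitrogen path would have the lower barrier does not hold: the barrier in electronic energy above the separated molecules at ωB97M-V/def2-TZVP//B3LYP-D3(BJ)/def2-SVP in the gas phase on the substituted carbon at terminal nitrogen path, 20.4 kcal/mol, is higher than that on the substituted carbon at substituted nitrogen path, 18.4 kcal/mol. On the size of the gap, the blind forecast of 1.3 kcal/mol for the gap by which the substituted carbon at terminal nitrogen path would lie below the other, both barriers taken in electronic energy above the separated molecules at ωB97M-V/def2-TZVP//B3LYP-D3(BJ)/def2-SVP in the gas phase, came out 3.3 kcal/mol too large.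

The geometry of each saddle point comes next. By bond order is meant the Wiberg bond order in the IAO basis, at B3LYP-D3(BJ)/def2-SVP. On the substituted carbon at terminal nitrogen path, the reacting atoms form a ring of five atoms at the transition state. The optimised structure has N4-C8 at 2.22 Å and N9-C6 at 2.16 Å at the transition state of the substituted carbon at terminal nitrogen path. At the transition state of the substituted carbon at terminal nitrogen path, N9-C6 and N4-C8 are about equally far along. In terms of bond order, on average the two forming bonds stand at 22% of their change in bond order at the transition state of the substituted carbon at terminal nitrogen path. The same structure carries a synchronicity of 0.97 at the transition state of the substituted carbon at terminal nitrogen path.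

Turning to the substituted carbon at substituted nitrogen path, its transition state has N4-C6 at 2.28 Å and N9-C8 at 2.08 Å at the transition state of the substituted carbon at substituted nitrogen path. In this structure on average the two forming bonds stand at 23% of their change in bond order. The same geometry carries a synchronicity of 0.87 at the transition state of the substituted carbon at substituted nitrogen path.

With both transition states in view, the substituted carbon at substituted nitrogen path is favoured over the substituted carbon at terminal nitrogen path, of the paths computed. In figures, the barrier in electronic energy above the separated molecules at ωB97M-V/def2-TZVP//B3LYP-D3(BJ)/def2-SVP in the gas phase of the substituted carbon at terminal nitrogen path lies 2.0 kcal/mol above that of the substituted carbon at substituted nitrogen path.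

The two structures can now be set side by side, one quantity at a time. On the progress of the forming bonds, the mean share of their change in bond order that the two forming bonds have made at the transition state of the substituted carbon at substituted nitrogen path, 23%, and that at the transition state of the substituted carbon at terminal nitrogen path, 22%, are about the same. As for the position on the path, the transition state is early in both paths. For the balance between the two forming bonds, the synchronicity at the transition state of the substituted carbon at substituted nitrogen path, 0.87, is smaller than that at the transition state of the substituted carbon at terminal nitrogen path, 0.97. The two products can be compared as well: the reaction energy in electronic energy between the separate, relaxed molecules of the two sides at ωB97M-V/def2-TZVP//B3LYP-D3(BJ)/def2-SVP in the gas phase on the substituted carbon at terminal nitrogen path, -73.4 kcal/mol, is higher than that on the substituted carbon at substituted nitrogen path, -74.7 kcal/mol. The remaining comparison concerns the barriers once more: the barrier in electronic energy above the separated molecules at B3LYP-D3(BJ)/def2-SVP in the gas phase on the substituted carbon at terminal nitrogen path, 14.8 kcal/mol, is higher than that on the substituted carbon at substituted nitrogen path, 11.5 kcal/mol.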